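`[CH:4]#[N+:7][O-:8].C[C:6](c1ncco1)=[O:2]`

Which bonds change when this nitrile oxide meets this ketone, and how high is the barrier to that change?

Start with the ring of atoms in which the bonds change: at the saddle point the reacting atoms C4, N7, O8, C6 and O2 form a ring of five, and the reaction as drawn is `[CH:4]#[N+:7][O-:8].C[C:6](c1ncco1)=[O:2]>>C[C@:6]1(c2ncco2)[O:8][N:7]=[CH:4][O:2]1`.

As drawn, from left to right, this step is a 1,3-dipolar cycloaddition of a nitrile oxide to a carbonyl group.

Take the molecules one at a time. In `[CH:4]#[N+:7][O-:8]`, C4 bears one hydrogen and is triply bonded to N7, which carries a formal positive charge; N7 is bonded to O8, which carries a formal negative charge. In `C[C:6](c1ncco1)=[O:2]`, C6 is double-bonded to O2 and bears a methyl group and an oxazole ring, joined through the ring carbon that lies between the ring nitrogen and the ring oxygen.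

Two bonds form: C4-O2 joins the nitrile oxide carbon to the carbonyl oxygen, and O8-C6 joins the nitrile oxide oxygen to the carbonyl carbon. O2-C6 drops to a single bond, and C4-N7 is a double bond in the product.

What is new in `C[C@:6]1(c2ncco2)[O:8][N:7]=[CH:4][O:2]1` is a five-membered ring with three heteroatoms. C6 now bears both O2 and O8, and the formal charges on N7 and O8 are gone.

The two barriers told here count from the separated molecules; in this class two molecules meet at the saddle point; all at B3LYP-D3(BJ)/def2-SVP, geometries and harmonic frequencies too, as ideal gases at 298.15 K and 1 atm each. To the electronic barrier are added the changes in zero-point energy and thermal enthalpy and the entropy term, which is minus the temperature times the change in entropy. This step has an electronic barrier of 12.6 kcal/mol; in free energy it stands at 25.1 kcal/mol: a correction of +12.5 kcal/mol. At the saddle point the two partners travel and tumble as one body; the free motion that is lost shows in the entropy term, +12.2 kcal/mol by itself. +13.7 kcal/mol is the median correction over 69 of the class's steps, and +12.7 kcal/mol to +14.7 kcal/mol holds four in five of them; the step told here lies under that range. A margin of 1.0 kcal/mol around the electronic barrier plus 13.7 kcal/mol took in at least four in five of these steps: keep it for a further step. 12.6 kcal/mol plus 13.7 kcal/mol makes 26.3 kcal/mol; computed: 25.1 kcal/mol; the gap, 1.2 kcal/mol, lies outside the margin.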